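The bonds to make and break can be read straight off the drawn reaction: `COc1ccc([C:5]#[N+:9][CH2-:8])cc1.C[CH:6]=[CH2:2]>>COc1ccc([C:5]2=[N:9][CH2:8][CH2:2][C@@H:6]2C)cc1`. Two bonds have to be made, C5-C6 and C8-C2, and no bond breaks outright. C6-C2 drops to a single bond.

Take the left partner, `[CH2-:8][N+:9]#[C:5]c1ccc(OC)cc1`, from one end to the other. It carries a benzene ring with a methoxy group on one side and, para to that group, C5. C5 is tied to N9 by a triple bond. N9 bears a formal plus charge, and bonded to it is C8, a methylene carbon with a formal minus charge. The right partner, `[CH2:2]=[CH:6]C`, is propene: C2 is its methylene end, and C6 is the inner alkene carbon, which holds the methyl group and one hydrogen.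

So C5, N9 and C8 make a three-atom chain whose two ends each take on a new bond, and C6 and C2 make the two-atom unit that bridges them. The two ends of propene differ, and two ways of joining them can be drawn. The reaction here joins C6 to C5 and C2 to C8.

The product, `COc1ccc([C:5]2=[N:9][CH2:8][CH2:2][C@@H:6]2C)cc1`, has a five-membered ring with one nitrogen in it. Walk round it and you pass C5, N9, C8, C2 and C6, then return to C5. The triple bond of the left partner stands as a double bond in the product, so the product is a cyclic imine, and it is neutral as drawn. C6 is a stereocentre, drawn with one configuration, and it is bonded to C5, which still holds the aryl group. C8 and C2 keep two hydrogens each and C6 keeps its one, so no hydrogen moves. Every atom of both partners ends up in the product, with no byproduct to remove.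

Each number in a solvent rests on single points at the gas-phase geometries, in electronic energy at B3LYP-D3(BJ)/def2-SVP, and is set against the gas phase; the barrier is counted from the complex of the two partners; up to 0.5 kcal/mol counts as about the same. For this step the calculation finds a barrier of 9.3 kcal/mol in the gas phase. With the conductor-like model, acetonitrile raises the barrier by 1.3 kcal/mol; toluene raises it by 0.7 kcal/mol. With SMD, acetonitrile raises the barrier by 1.0 kcal/mol; toluene raises it by 0.3 kcal/mol: the second counts as about the same as in the gas phase. For each solvent the two continuum models, the conductor-like one and SMD, give barriers within 0.5 kcal/mol of each other. By charge is meant the IAO charge. The labelled atoms as drawn are the aryl-bearing carbon C5, the nitrogen N9, the methylene carbon C8 and the two alkene carbons C6 and C2, and at them C5-C6 and C8-C2 form and C6-C2 drops to a single bond. Signs aside, the labelled atoms bear about as much charge at the transition state as at the reactant end of the path. Of every 100 steps computed alike whose labelled atoms bear about as much charge, signs aside, at the transition state, acetonitrile in the conductor-like model lowers the barrier in 48, leaves it about the same in 35 and raises it in 17: this step is one of the 17 with the higher barrier; in SMD acetonitrile raises this step's barrier.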